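`FC(F)(F)/[CH:7]=[CH:9]/[CH:1]=[CH2:5].C[C:4]([N+](=O)[O-])=[CH2:3]`

Two carbon-carbon bonds have to be made, C5-C3 and C7-C4, and no bond has to be broken outright. The partners are the diene `FC(F)(F)/[CH:7]=[CH:9]/[CH:1]=[CH2:5]`, which carries a trifluoromethyl group on C7, and the nitroalkene `C[C:4]([N+](=O)[O-])=[CH2:3]`, in which C4 bears both a methyl group and the nitro group while C3 is a plain methylene end. As drawn, C5-C1 drops to a single bond, C9-C7 drops to a single bond and C3-C4 drops to a single bond, whereas C1-C9 rises to a double bond. The product `C[C@@:4]1([N+](=O)[O-])[C@@H:7](C(F)(F)F)[CH:9]=[CH:1][CH2:5][CH2:3]1` is a cyclohexene with the trifluoromethyl-bearing carbon C7 next to the quaternary carbon C4. At the saddle point the reacting atoms form a ring of six atoms, and the approach is exo. The saddle point and the minima on both sides were optimised at B3LYP-D3(BJ)/def2-SVP in the gas phase; each further level is a single point on these structures. How high is the barrier at the level of the optimisation, and what does each of the other levels give for it? For the energies that come next, barriers are counted from the separated molecules; unless something else is named they are given in electronic energy, in the gas phase, at B3LYP-D3(BJ)/def2-SVP. With the optimised structures the calculation finds a barrier of 10.7 kcal/mol in electronic energy above the separated molecules at B3LYP-D3(BJ)/def2-SVP in the gas phase. The step then ends with a reaction energy of -47.4 kcal/mol in electronic energy between the separate, relaxed molecules of the two sides at B3LYP-D3(BJ)/def2-SVP in the gas phase. What comes out with the other small basis set? There the step has a barrier of 9.9 kcal/mol in electronic energy above the separated molecules at B3LYP-D3(BJ)/6-31G(d)//B3LYP-D3(BJ)/def2-SVP in the gas phase; in electronic energy in the gas phase, the change from B3LYP-D3(BJ)/def2-SVP to B3LYP-D3(BJ)/6-31G(d)//B3LYP-D3(BJ)/def2-SVP moves the barrier, counted from the separated molecules, by 0.8 kcal/mol, which counts as about the same. The accompanying result for the whole step is a reaction energy of -46.4 kcal/mol in electronic energy between the separate, relaxed molecules of the two sides at B3LYP-D3(BJ)/6-31G(d)//B3LYP-D3(BJ)/def2-SVP in the gas phase. The next level keeps that basis set and leaves out the dispersion term. The single points yield a barrier of 20.8 kcal/mol in electronic energy above the separated molecules at B3LYP/6-31G(d)//B3LYP-D3(BJ)/def2-SVP in the gas phase, beside a reaction energy of -35.5 kcal/mol in electronic energy between the separate, relaxed molecules of the two sides at B3LYP/6-31G(d)//B3LYP-D3(BJ)/def2-SVP in the gas phase. Against the level of the optimisation, in electronic energy in the gas phase, the change from B3LYP-D3(BJ)/def2-SVP to B3LYP/6-31G(d)//B3LYP-D3(BJ)/def2-SVP raises the barrier, counted from the separated molecules, by 10.1 kcal/mol. What does the triple-zeta basis set give with the dispersion term in place? The answer is a barrier of 16.5 kcal/mol in electronic energy above the separated molecules at B3LYP-D3(BJ)/def2-TZVP//B3LYP-D3(BJ)/def2-SVP in the gas phase, with a reaction energy of -36.7 kcal/mol in electronic energy between the separate, relaxed molecules of the two sides at B3LYP-D3(BJ)/def2-TZVP//B3LYP-D3(BJ)/def2-SVP in the gas phase. In electronic energy in the gas phase, the change from B3LYP-D3(BJ)/def2-SVP to B3LYP-D3(BJ)/def2-TZVP//B3LYP-D3(BJ)/def2-SVP raises the barrier, counted from the separated molecules, by 5.8 kcal/mol. The remaining level changes both the density functional and the basis set. Here the computed values are a barrier of 15.3 kcal/mol in electronic energy above the separated molecules at M06-2X/6-311+G(d,p)//B3LYP-D3(BJ)/def2-SVP in the gas phase and a reaction energy of -49.1 kcal/mol in electronic energy between the separate, relaxed molecules of the two sides at M06-2X/6-311+G(d,p)//B3LYP-D3(BJ)/def2-SVP in the gas phase. In electronic energy in the gas phase, the change from B3LYP-D3(BJ)/def2-SVP to M06-2X/6-311+G(d,p)//B3LYP-D3(BJ)/def2-SVP raises the barrier, counted from the separated molecules, by 4.6 kcal/mol.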